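Which bonds have to be made and broken in `CC(=O)[C-:3]([N+:5](c1c(F)c(F)c(F)c(F)c1F)=[CH2:6])[C:2](C)=[O:8]>>CC(=O)[C:3]1=[C:2](C)[O:8][CH2:6][N:5]1c1c(F)c(F)c(F)c(F)c1F`? C6-O8 is the one new bond, and it closes a ring of five atoms: C3, C2, O8, C6 and N5. N5-C6 drops to a single bond, C2-O8 drops to a single bond, and C3-C2 rises to a double bond. In the reactant N5 carries a formal positive charge and C3 a formal negative one; the product as drawn carries neither. The other carbonyl group on C3 and the pentafluorophenyl ring on N5 keep their bonds as drawn.

As drawn, from left to right, this step is a ring closure of an acyl azomethine ylide to a 4-oxazoline.

Where does the geometry come from? The saddle point and the minima on both sides were optimised at B3LYP-D3(BJ)/def2-SVP in gas phase, and every other level named below is a single point on those geometries. In the transition state the carbonyl group on C3 that stays outside the ring is s-trans to the forming C3-C2 double bond. Three questions are open. How high is the barrier at the level of the geometry? What do the two other levels give for this one saddle point? How far apart do the numbers stand?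

The level is B3LYP-D3(BJ)/def2-SVP in the gas phase and the energies are given in electronic energy, unless something else is named; a barrier is counted from the reactant at its lowest located minimum.

The first question comes first. For this ring closure the calculation finds a barrier of 1.4 kcal/mol in electronic energy above the reactant at its lowest located minimum at B3LYP-D3(BJ)/def2-SVP in the gas phase. The first of the single points gives the step a barrier of 1.5 kcal/mol in electronic energy above the reactant at its lowest located minimum at B3LYP/def2-SVP//B3LYP-D3(BJ)/def2-SVP in the gas phase. The second single point gives it a barrier of 1.8 kcal/mol in electronic energy above the reactant at its lowest located minimum at ωB97X-D/def2-SVP//B3LYP-D3(BJ)/def2-SVP in the gas phase.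

Now the energy between the two ends of the step, the open ylide and the closed ring. The level of the geometry has a reaction energy of -17.9 kcal/mol in electronic energy between the separate, relaxed molecules of the two sides at B3LYP-D3(BJ)/def2-SVP in the gas phase. The first single point has a reaction energy of -18.8 kcal/mol in electronic energy between the separate, relaxed molecules of the two sides at B3LYP/def2-SVP//B3LYP-D3(BJ)/def2-SVP in the gas phase. The second has a reaction energy of -22.6 kcal/mol in electronic energy between the separate, relaxed molecules of the two sides at ωB97X-D/def2-SVP//B3LYP-D3(BJ)/def2-SVP in the gas phase.

That leaves the distance between the barriers, taken against the level of the geometry. The dispersion term comes up for the first pair of levels. At B3LYP-D3(BJ)/def2-SVP, in electronic energy, the D3(BJ) dispersion term moves the barrier, counted from the reactant at its lowest located minimum, by 0.0 kcal/mol, which counts as about the same. The remaining level stands apart from the geometry's own by a shift of its own. Going from B3LYP-D3(BJ)/def2-SVP to ωB97X-D/def2-SVP//B3LYP-D3(BJ)/def2-SVP, in electronic energy in the gas phase, moves the barrier, counted from the reactant at its lowest located minimum, by 0.3 kcal/mol, which counts as about the same.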